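`Cl[C:9]#[N+:7][O-:2].O=C1C=CC(=O)[CH:1]=[C:6]1Cl`

Five atoms form the ring in which the bonds change: C9, N7 and O2 of `[O-:2][N+:7]#[C:9]Cl`, and C1 and C6 of the other partner. Across that ring two new bonds form, C9-C6 and O2-C1, while C6-C1 drops to a single bond and C9-N7 drops from a triple to a double bond. The other partner comes in two versions: `O=C1C=CC(=O)[C:6](Cl)=[CH:1]1` in the chloro member, with a chlorine atom on C6, and `O=C1C=CC(=O)[C:6](F)=[CH:1]1` in the fluoro member, with a fluorine atom on C6. Every other atom stays as it was. That places the changed group on a reacting atom: C6 is one end of the new bond C9-C6, and its ring neighbour C1 is one end of the new bond O2-C1.

What has to be known before anything can be said about this swap? Does the barrier move at all, and in which direction? Does the bond at C6 respond, or the bond one atom away? Where does the charge go? Does the energy of the whole step shift?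

A barrier means nothing until its terms are fixed. What follows is electronic energy at ωB97M-V/def2-TZVP on geometries from B3LYP-D3(BJ)/def2-SVP in the gas phase wherever nothing else is named, with each barrier counted from the separated molecules. In the calculation, going from the chloro member to the fluoro member raises the barrier in electronic energy above the separated molecules at ωB97M-V/def2-TZVP//B3LYP-D3(BJ)/def2-SVP in the gas phase by 1.2 kcal/mol, from 8.9 kcal/mol to 10.1 kcal/mol.

Now for the saddle points themselves, each to be inspected on its own terms. Charges and bond changes need a definition as well: the charges are IAO charges and the bond orders are of Wiberg's kind, in the IAO basis, at B3LYP-D3(BJ)/def2-SVP. Where on the path do the two saddle points stand? The transition state is early in both members.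

The bond to examine first is the one that ends on the changed atom. Does C9-C6 differ from one member to the other, and do C9 and O2 carry different charges? The two members are about the same in the C9-C6 distance, the charge on C9 and the charge on O2, all at the transition state.

Attention then moves to the other new bond, one atom away from the changed group. What distance separates O2 from C1 at each saddle point? O2-C1 at the transition state of the chloro member, 2.25 Å, is shorter than that bond at the transition state of the fluoro member, 2.29 Å.

Next come the two carbon atoms of the drawn double bond. What charge sits on C6, the atom that bears the changed group? The charge on C6 at the transition state of the chloro member, -0.06 e, is more negative than that at the transition state of the fluoro member, 0.24 e. And on C1, the atom that bears a hydrogen? The charge on C1 at the transition state of the fluoro member, -0.18 e, is more negative than that at the transition state of the chloro member, -0.14 e.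

Where does the step end, once both rings are complete? The reaction energy in electronic energy between the separate, relaxed molecules of the two sides at ωB97M-V/def2-TZVP//B3LYP-D3(BJ)/def2-SVP in the gas phase for the chloro member, -46.3 kcal/mol, and that for the fluoro member, -46.6 kcal/mol, are about the same.

One check remains for a sceptic: does the difference in barrier depend on the method that produced the geometries? With that method's own energies, the barrier in electronic energy above the separated molecules at B3LYP-D3(BJ)/def2-SVP in the gas phase for the chloro member, 4.1 kcal/mol, is lower than that for the fluoro member, 5.2 kcal/mol.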